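`[Cl:8][C:3][Cl:2].CC(C)(c1cccc(F)c1)[C:5]#[CH:7]`

Both reactions start from the same carbene, `Cl[C]Cl`, and from a terminal alkyne with the same skeleton around its triple bond: the terminal carbon C7 carries a hydrogen, and the inner carbon C5 is bonded to a quaternary carbon that bears two methyl groups. With a 3-fluorophenyl group on that quaternary carbon, the reaction as drawn is `[Cl:8][C:3][Cl:2].CC(C)(c1cccc(F)c1)[C:5]#[CH:7]>>CC(C)(c1cccc(F)c1)[C:5]1=[CH:7][C@@:3]1([Cl:8])[Cl:2]`. With a trifluoromethyl group in the same place, it is `[Cl:8][C:3][Cl:2].CC(C)(C(F)(F)F)[C:5]#[CH:7]>>CC(C)(C(F)(F)F)[C:5]1=[CH:7][C@@:3]1([Cl:8])[Cl:2]`.

The reacting atoms are the same in both. The carbene carbon C3 adds across the alkyne, two bonds form, C3-C7 and C3-C5, and the chlorine atoms Cl2 and Cl8 remain on C3. C7-C5 is a triple bond in the alkyne and a double bond in the product. Each product contains a three-membered ring, a cyclopropene, with two chlorine atoms on its saturated ring carbon.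

The one change is the group on the quaternary carbon. That carbon gains and loses no bond, and it stands next to C5, an atom that gains one. The varied group is therefore one atom removed from C5 and two atoms removed from C7. What does this exchange do to the barrier? What happens at the two forming bonds? Does the end of the step differ?

Unless something else is named, an energy here is an electronic energy at ωB97M-V/def2-TZVP on geometries from B3LYP-D3(BJ)/def2-SVP in the gas phase, and a barrier is counted from the separated molecules. For the pair of alkynes, going from the trifluoromethyl member to the 3-fluorophenyl member lowers the barrier in electronic energy above the separated molecules at ωB97M-V/def2-TZVP//B3LYP-D3(BJ)/def2-SVP in the gas phase by 1.3 kcal/mol, from 3.1 kcal/mol to 1.8 kcal/mol.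

Next comes the saddle point of each member. C5 is the reacting atom beside the quaternary carbon, and the bond to ask about is C3-C5, read against C3-C7. How long are the two at the saddle point? C3-C7 at the transition state of the 3-fluorophenyl member, 2.61 Å, is longer than C3-C5, 2.17 Å. In the other member, C3-C7 at the transition state of the trifluoromethyl member, 2.60 Å, is longer than C3-C5, 2.18 Å.

Distances are one measure of progress along these bonds, and bond orders are another: the bond orders are of Wiberg's kind, in the IAO basis, at B3LYP-D3(BJ)/def2-SVP. Setting both measures side by side, the two members are about the same in the C3-C7 distance, the C3-C5 distance, the share of its change in bond order that C3-C7 has made and the share of its change in bond order that C3-C5 has made, all at the transition state. As for the position of the saddle point on the path, the transition state is early in both members.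

Where does the step end? The reaction energy in electronic energy between the separate, relaxed molecules of the two sides at ωB97M-V/def2-TZVP//B3LYP-D3(BJ)/def2-SVP in the gas phase for the trifluoromethyl member, -68.4 kcal/mol, and that for the 3-fluorophenyl member, -68.3 kcal/mol, are about the same.

One further comparison comes from the energies at the level of the geometries: the barrier in electronic energy above the separated molecules at B3LYP-D3(BJ)/def2-SVP in the gas phase for the trifluoromethyl member, -1.9 kcal/mol, is higher than that for the 3-fluorophenyl member, -3.4 kcal/mol.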